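The forecaster could see the structures, the bonds that change, the level and the medium. It could see no number from the calculation. I start where it started, with the step as drawn: `CC(C)[S:4][O:8][CH2:1][C:6]#[C:3]c1ccc(C#N)cc1>>CC(C)[S@:4](=[O:8])[C:3](c1ccc(C#N)cc1)=[C:6]=[CH2:1]`.

As drawn, from left to right, this step is a [2,3]-sigmatropic rearrangement of a propargylic sulfenate to an allenyl sulfoxide.

I read the left side. The isopropyl group sits on S4. S4 carries O8, and O8 is joined to the methylene carbon C1. C1 is joined to C6, and C6 is triple-bonded to C3. C3 carries the aryl ring with its para cyano group. I read the right side. S4 now carries C3 as well, and O8 is doubly bonded to S4. C3, C6 and C1 form the allene.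

So I commit to the changes. C3-S4 forms. C1-O8 breaks. C6-C1 rises to a double bond. O8-S4 rises to a double bond. C3-C6 drops to a double bond. The five atoms S4, O8, C1, C6 and C3 make up the ring of the transition state.

Now the forecaster's road. The forecaster reasoned that a weak sulfur-oxygen single bond and an alkyne give way to a strong sulfur-oxygen double bond and an allene. It reasoned that the driving force was large. A strongly downhill step should have an early saddle point, with the breaking bond only modestly stretched. The forecaster judged the aryl ring on C3 to be a help. The conjugated, electron-poor arene should accommodate the charge developing at the terminus, and that should keep the barrier from being raised. The forecaster guessed a figure for the barrier on that ground. It thought C1-O8 would be stretched past its normal length and still unbroken. It expected C3-S4 to be still long, far from its final single-bond value. The forecaster concluded that the saddle point should lie early.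

I turn to the calculation now. The climb comes next. Unless something else is named, an energy here is an electronic energy at B3LYP-D3(BJ)/def2-TZVP on geometries from B3LYP-D3(BJ)/def2-SVP in the gas phase and a barrier is counted from the minimum at the reactant end of the path. The calculation gives a barrier of 16.1 kcal/mol at B3LYP-D3(BJ)/def2-TZVP//B3LYP-D3(BJ)/def2-SVP in the gas phase, in electronic energy, above the minimum at the reactant end of the path. The blind forecast of 13.0 kcal/mol for the barrier in electronic energy above the minimum at the reactant end of the path at B3LYP-D3(BJ)/def2-TZVP//B3LYP-D3(BJ)/def2-SVP in the gas phase came out 3.1 kcal/mol too low.

Then the two ends of the path. Next comes a reaction energy of -5.4 kcal/mol at B3LYP-D3(BJ)/def2-TZVP//B3LYP-D3(BJ)/def2-SVP in the gas phase, in electronic energy, between the minima at the two ends of the path.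

What lies between those ends? The path runs in one stage.

I take the breaking bond now. The optimised structures have C1-O8 measuring 1.43 Å at the reactant end of the path and C1-O8 measuring 1.76 Å at the transition state. The forecast of 1.95 Å for C1-O8 came out 0.19 Å too long.

The new bond is my next stop. Its end point is C3-S4 measuring 1.86 Å at the product end of the path. Against that stands C3-S4 measuring 2.11 Å at the transition state. The forecast of 2.45 Å for C3-S4 came out 0.34 Å too long.

Now the electrons. By bond order is meant the Wiberg bond order in the IAO basis, by charge the IAO charge, at B3LYP-D3(BJ)/def2-SVP. I look at sulfur, with a charge of 0.29 e on S4 at the reactant end of the path and a charge of 0.72 e on S4 at the transition state. Its partner oxygen has a charge of -0.49 e on O8 at the reactant end of the path and a charge of -0.63 e on O8 at the transition state.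

How far have the bonds come? The two drawn changes show a C3-S4 bond order of 0.55 and a C1-O8 bond order of 0.56. Around the ring I also read a C6-C1 bond order of 1.37, an O8-S4 bond order of 1.07 and a C3-C6 bond order of 2.09.

I put these on a common scale. C3-S4 has covered 70% of the way to its product bond order. C1-O8 has covered 42% of the way to its product bond order. C3-S4 is further along than C1-O8 at the transition state. On average the two forming and breaking bonds stand at 56% of their change in bond order at the transition state. The blind forecast that the transition state would be early does not hold: the transition state is central.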